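Notes for later, reading the groups off the drawing: `Clc1cccc([C@H:7]([CH:2]=[CH2:4])[O:5][C:6](C(Cl)(Cl)Cl)=[NH:9])c1>>Clc1cccc(/[CH:7]=[CH:2]\[CH2:4][NH:9][C:6](C(Cl)(Cl)Cl)=[O:5])c1`. In the reactant, C7 carries one hydrogen, O5, a vinyl group made of C2 and C4, and a phenyl ring with a chlorine meta to the point of attachment. C7 is drawn as a stereocentre. Next door, C2 carries one hydrogen and C4 is a plain methylene end, with two hydrogens and no other substituent. At the other end of the reacting chain, C6 carries the trichloromethyl group along with O5 and N9, and N9 carries one hydrogen. So the only groups beyond hydrogen near the reacting atoms are two: the chlorophenyl ring on C7 and the trichloromethyl group on C6.

The step drawn here, read from left to right, is a [3,3]-sigmatropic rearrangement of an allylic imidate to an amide (the Overman type).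

Now the atoms in order. The chain runs N9, C6, O5, C7, C2, C4: N9 is double-bonded to C6, C6 is singly bonded to O5, O5 to C7, C7 to C2, and C2 is double-bonded to C4. The two ends of that chain, N9 and C4, share no bond in the reactant. In the step, N9-C4 forms and O5-C7 breaks. The drawn double bonds shift as well: N9-C6 drops to a single bond, C6-O5 rises to a double bond, C2-C4 drops to a single bond, and C7-C2 rises to a double bond.

What comes out is an isomer of the reactant, with nothing gained or lost. C6 is now the carbonyl carbon of an amide, with O5 as its oxygen, and it still holds the trichloromethyl group. N9 keeps its hydrogen and joins C6 to C4. C4 is now a methylene group between N9 and C2. The chlorophenyl ring stays on C7, which has lost O5 and is no longer a stereocentre: it is an alkene carbon, and the new double bond to C2 is drawn cis, with the ring and C4 on the same side. At the saddle point, the reacting atoms form a ring of six atoms, in the chair shape.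

Counted from the minimum at the reactant end of the path, the energies are electronic, at B3LYP-D3(BJ)/def2-SVP in the gas phase; how far a bond has come is measured by the share made of its change in Wiberg bond order from end to end of the path. The step has a barrier of 26.8 kcal/mol and a reaction energy of -23.2 kcal/mol. At the saddle point N9-C4 measures 2.32 Å (bond order 0.23) and O5-C7 measures 2.01 Å (bond order 0.35). There the two forming and breaking bonds have come 42% of their way on the mean; in its class, 221 steps computed alike, the median is 44% and eight of ten lie between 41% and 47%: this step lies at the lower edge of that span, within a point of its end. These steps split at their median reaction energy, -20.4 kcal/mol: the more downhill half has its saddle points at a median of 43%, the other half at 46%: 3 points apart, the more downhill half the less far along, but step by step the tie is weak (a correlation of +0.46 between reaction energy and progress; under +0.50): in this class the two halves do not part clearly; this step is of the more downhill half. Taken class by class, 167 classes computed alike: the classes' saddle points lie at a median of 26% in the third with the most downhill median reaction energies (-107.9 kcal/mol to -35.0 kcal/mol), 39% in the middle third, 51% in the third at the uphill end (-7.8 kcal/mol to +38.4 kcal/mol); this step's class, at -20.4 kcal/mol, belongs to the middle third; for related steps textbooks know this direction, the more downhill the earlier the saddle point, as the Hammond postulate. Over the steps of this step's class the bond in N9-C4's place is the further along at the saddle point in 0 of every 100, the one in O5-C7's place in 94; in 6 the two are level or no call can be made; in this step O5-C7 is the further along. Within 3 points of the median of this step's class: there lie eight of ten or more of its steps, and so much a next step of the class has to allow for. With the geometries unchanged, a better level, ωB97M-V/def2-TZVP, gives this step a barrier of 34.7 kcal/mol and a reaction energy of -18.3 kcal/mol. At ωB97M-V/def2-TZVP the median reaction energy for this step's class would be about -17 kcal/mol in place of -20.4 kcal/mol.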